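The groups around the reacting atoms can be read off the step as drawn: `Br[c:6]1[cH:3][cH:2]o[cH:7]1.C/[N:9]=[CH:5]/c1ccco1>>C[N:9]1[C@@H:7]2O[C@@H:2]([CH:3]=[C:6]2Br)[C@H:5]1c1ccco1`. Partner A is `Br[c:6]1[cH:3][cH:2]o[cH:7]1`, which bears C2, C3, C6 and C7, and partner B is `C/[N:9]=[CH:5]/c1ccco1`, which bears C5 and N9. Bromine sits on C6, and C6 is bonded directly to the reacting carbon C7. C2 and C7 each carry one hydrogen, and both are bonded to the ring oxygen. In the other molecule, C5 carries a furan ring and N9 carries a methyl group. As drawn, from left to right, this step is a hetero-Diels-Alder reaction of a diene with a heterodienophile.

Two bonds form, C2-C5 and C7-N9. Within partner A, C3-C6 rises to a double bond, C2-C3 drops to a single bond and C6-C7 drops to a single bond. In partner B, C5-N9 drops to a single bond. The drawing leaves several questions open. Does the change pass through one saddle point or through an intermediate? How do the two new bonds stand at that saddle point? Which partner gives electrons, and what does each partner pay to reach its shape?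

The path runs in one stage. At the saddle point the reacting atoms form a ring of six atoms, and the shape is endo. The optimised structure has 2.29 Å for C2-C5 and 1.79 Å for C7-N9 at the transition state. The path ends with a C2-C5 distance of 1.58 Å at the product end of the path and a C7-N9 distance of 1.47 Å.

The bond orders are of Wiberg's kind, in the IAO basis and the charges are IAO charges, at B3LYP-D3(BJ)/def2-SVP. Which of the two new bonds has come further? At the transition state, C2-C5 is less advanced than C7-N9. In numbers, C2-C5 has covered 39% of the way to its product bond order at the transition state, and C7-N9 has covered 61% of the way to its product bond order. And where does the saddle point lie between the two ends? On average the two forming bonds stand at 50% of their change in bond order, and the saddle point is central.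

Now the direction of electron flow. Partner A has given up 0.10 e of charge at the transition state, and partner B has taken up 0.10 e of charge at the transition state. On the orbital side, the gap from the HOMO of partner B to the LUMO of partner A at B3LYP-D3(BJ)/def2-SVP, 6.0 eV, is larger than the gap from the HOMO of partner A to the LUMO of partner B at B3LYP-D3(BJ)/def2-SVP, 5.3 eV.

How high is the climb to this structure? Here the level is ωB97M-V/def2-TZVP//B3LYP-D3(BJ)/def2-SVP in the gas phase, energies are told in enthalpy and a barrier is measured from the separated molecules, save where something else is named. The calculation places before the partners a barrier that comes to 29.3 kcal/mol in enthalpy above the separated molecules at ωB97M-V/def2-TZVP//B3LYP-D3(BJ)/def2-SVP in the gas phase. What does the bending of each partner cost? The electronic distortion energy of partner B at B3LYP-D3(BJ)/def2-SVP in the gas phase, 14.0 kcal/mol, is smaller than that of partner A, 28.0 kcal/mol. Set against this stands an electronic interaction energy of -16.8 kcal/mol between the two distorted partners at the transition state at B3LYP-D3(BJ)/def2-SVP in the gas phase.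

Where does the step end? The two sides of the drawn equation are separated by a reaction energy that comes to -1.9 kcal/mol in enthalpy between the separate, relaxed molecules of the two sides at ωB97M-V/def2-TZVP//B3LYP-D3(BJ)/def2-SVP in the gas phase.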